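Trust nothing unchecked, and begin at the reactant end of the path, with the two molecules as drawn: `C/[N+:7]([O-:2])=[CH:4]/c1cccs1.CS[C:6]#[CH:1]>>CS[C:6]1=[CH:1][C@H:4](c2cccs2)[N:7](C)[O:2]1`.

The step drawn here, read from left to right, is a 1,3-dipolar cycloaddition of a nitrone to an alkyne.

Read the left-hand molecule atom by atom. N7 carries the positive charge, a methyl group and O2, and O2 carries the negative charge. N7 is double-bonded to C4, and C4 holds one hydrogen and a thiophene ring, joined through the carbon next to sulfur. Now the right-hand molecule: C6 and C1 share a triple bond, C1 holds a hydrogen, and C6 holds a sulfur atom that bears a methyl group.

Now compare the right side of the arrow. C4-C1 forms and O2-C6 forms, so two new bonds appear, and the drawn charges on N7 and O2 are gone. C4-N7 drops to a single bond. C1-C6 is drawn triple on the left and double on the right. The product holds a ring of five atoms. Walk round it: O2, N7, C4, C1, C6, and back to O2. The thiophene ring stays on C4, and the sulfur atom with its methyl group stays on C6.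

Drawings leave open what the path costs and where its transition state lies.

The setting, unless another is named: electronic energy, B3LYP-D3(BJ)/def2-SVP, the gas phase, with a barrier measured from the complex of the two partners.

The bond orders are of Wiberg's kind, in the IAO basis.

Start with the distances. How far apart do C4 and C1 stand, and O2 and C6?

Once 4% of the stretch of the path in which the bonds change lies behind, the electronic energy at B3LYP-D3(BJ)/def2-SVP in the gas phase has come to 11.1 kcal/mol above the complex of the two partners; C4-C1 measures 2.57 Å (bond order 0.06), O2-C6 measures 2.55 Å (0.06).

The path has a single stage.

Where, then, does the transition state lie?

The transition state comes at 40% of the stretch of the path in which the bonds change.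

How far have the two forming bonds come there?

Early or late is judged here by the bond orders: on average the two forming bonds have come 34% of their way at the transition state (early under 40%, late over 60%), which makes it early; the place on the way, in per cent of the stretch, is a second measure.

How high does that transition state stand?

The calculation finds a barrier that comes to 20.7 kcal/mol in electronic energy above the complex of the two partners at B3LYP-D3(BJ)/def2-SVP in the gas phase. A sceptic wants a second opinion, and the computed answer is a barrier that comes to 22.6 kcal/mol in electronic energy above the complex of the two partners at ωB97M-V/def2-TZVP//B3LYP-D3(BJ)/def2-SVP in the gas phase.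

Look again at C4-C1 and O2-C6. What do the two bonds measure further on?

Once 76% of the stretch of the path in which the bonds change lies behind, the electronic energy at B3LYP-D3(BJ)/def2-SVP in the gas phase has come to 0.3 kcal/mol below the complex of the two partners; C4-C1 measures 1.63 Å (bond order 0.88), O2-C6 measures 1.81 Å (0.70).

At 76% of that stretch the path is not yet at its end: the energy there lies 30.7 kcal/mol above the minimum at the product end of the path.

The step has a reaction energy that comes to -31.0 kcal/mol in electronic energy between the minima at the two ends of the path at B3LYP-D3(BJ)/def2-SVP in the gas phase.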